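Student: Which bonds change in this step, and how high is the barrier: `CCC[NH2+:6][BH3-:1].FC(F)[CH:8]=[O:9]>>CCC[NH:6][BH2:1].FC(F)[CH2:8][OH:9]`?

Tutor: Let us begin with the frontier orbitals of the two molecules on the left. Partner A is `[BH3-:1][NH2+:6]CCC`, which bears B1, N6, H1 and H6, and partner B is `[O:9]=[CH:8]C(F)F`, which bears C8 and O9. Partner A has the HOMO of partner A at -7.3 eV at B3LYP-D3(BJ)/def2-SVP and the LUMO of partner A at 0.4 eV at B3LYP-D3(BJ)/def2-SVP. Partner B has the HOMO of partner B at -7.8 eV at B3LYP-D3(BJ)/def2-SVP and the LUMO of partner B at -1.9 eV at B3LYP-D3(BJ)/def2-SVP. Of the two possible pairings, the gap from the HOMO of partner A to the LUMO of partner B at B3LYP-D3(BJ)/def2-SVP, 5.4 eV, is smaller than the gap from the HOMO of partner B to the LUMO of partner A at B3LYP-D3(BJ)/def2-SVP, 8.2 eV. Which partner gives electrons once the two meet? We can settle that at the saddle point, so keep the question open.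

As drawn, from left to right, this step is a transfer of two hydrogens from an amine borane to a carbonyl group.

Now read the drawing atom by atom. In partner A, B1 and N6 are bonded, N6 carries a formal positive charge and B1 a formal negative one. H1 sits on B1 and H6 sits on N6, and a propyl chain stands on N6. In partner B, C8 is double-bonded to O9, and the carbon next to C8 bears two fluorine atoms. On the right, the former H1 sits on C8 and the former H6 sits on O9. Two bonds form, H1-C8 and H6-O9, and two break, B1-H1 and H6-N6. C8-O9 drops to a single bond, and both formal charges are gone. So the open questions are these: how far has each of the four bonds come at the saddle point, do the two hydrogens move at one pace, and where between the two ends does that point lie?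

Start with the geometry. The optimised structure has H6-O9 at 1.48 Å and H1-C8 at 1.40 Å and H6-N6 at 1.10 Å and B1-H1 at 1.37 Å at the transition state. The two breaking bonds begin with H6-N6 at 1.03 Å at the reactant end of the path and B1-H1 at 1.24 Å. The two forming bonds finish with H6-O9 at 0.97 Å at the product end of the path and H1-C8 at 1.11 Å.

To compare progress bond by bond, note that by bond order is meant the Wiberg bond order in the IAO basis, by charge the IAO charge, at B3LYP-D3(BJ)/def2-SVP. On the side of H1, H1-C8 has made 41% of its change in bond order at the transition state, and B1-H1 has made 43% of its change in bond order. On the side of H6, H6-O9 has made 22% of its change in bond order, and H6-N6 has made 22% of its change in bond order. Comparing the two hydrogens directly, at the transition state, H1-C8 is further along than H6-O9. Across all four, on average the four forming and breaking bonds stand at 32% of their change in bond order at the transition state, and the transition state is early.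

Back to our open question on the electrons: partner A has given up 0.32 e of charge at the transition state, and partner B has taken up 0.32 e of charge at the transition state. At the oxygen, the calculation locates O9 with a charge of -0.39 e at the reactant end of the path and O9 with a charge of -0.54 e at the transition state.

What does it cost to bend each partner into shape? Here we need energies, and the level is PBE0-D3(BJ)/def2-SVP//B3LYP-D3(BJ)/def2-SVP in the gas phase, the energies are given in free energy (harmonic, 1 atm) and a barrier is counted from the complex of the two partners, unless something else is named. For the bending itself, the electronic distortion energy of partner A at B3LYP-D3(BJ)/def2-SVP in the gas phase, 14.3 kcal/mol, and that of partner B, 13.4 kcal/mol, are about the same. Opposite that cost stands an electronic interaction energy of -36.1 kcal/mol between the two distorted partners at the transition state at B3LYP-D3(BJ)/def2-SVP in the gas phase.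

How high is the climb, then? In the calculation, the barrier in free energy (harmonic, 1 atm) above the complex of the two partners in the gas phase, always with the saddle point and the minima on both sides as optimised at B3LYP-D3(BJ)/def2-SVP, comes to 3.3 kcal/mol at B3LYP-D3(BJ)/def2-SVP, 5.5 kcal/mol at B3LYP-D3(BJ)/6-31G(d), 1.2 kcal/mol at PBE0-D3(BJ)/def2-TZVP, 4.8 kcal/mol at ωB97X-D/6-311+G(d,p) and 0.6 kcal/mol at PBE0-D3(BJ)/def2-SVP. And where does the step end? The path closes with a reaction energy that comes to -26.3 kcal/mol in free energy (harmonic, 1 atm) between the minima at the two ends of the path at PBE0-D3(BJ)/def2-SVP//B3LYP-D3(BJ)/def2-SVP in the gas phase.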